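A: The forecaster had the structures, the bonds that change, the level and the medium. It had no energy, no length and no charge from the calculation. The step in front of it was `O=[C:3]1[CH:7]=[C:2](Br)[C@@H:5]1F>>O=[C:3]=[CH:7]/[C:2](Br)=[CH:5]\F`.

B: What can be read off that drawing?

A: On the left stands a four-membered ring of C3, C7, C2 and C5. C3 carries the carbonyl oxygen, C2 carries the bromine, and C5 carries the fluorine and one hydrogen. C7 and C2 share the ring double bond.

B: And on the right?

A: The ring is gone. C3-C5 breaks. C3-C7 rises to a double bond, C2-C5 rises to a double bond, and C7-C2 drops to a single bond. The oxygen, C3 and C7 now stand in one cumulated chain, with the bromine still on C2 and the fluorine still on C5.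

A: The step drawn here, read from left to right, is an electrocyclic ring opening of a cyclobutenone to a vinylketene.

B: How did the forecaster get from that drawing to a barrier?

A: The forecaster reasoned that the ketene on the right would gain from conjugation with the new carbon-carbon double bond. It expected an outward turn of the fluorine on C5 to lower the barrier further, but it mistook the direction: the drawn product has the fluorine cis to C7, so the turn is inward. The forecaster concluded that the barrier would suit a thermal process.

B: And what did it make of the saddle point?

A: The forecaster pictured C3-C5 only moderately stretched at that point, with the twist of the ring ends partway complete. It judged that the distortion would already be considerable. The forecaster concluded that the transition state would be central.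

B: Now the calculation. From where are the energies counted?

A: Barriers are counted from the reactant at its lowest located minimum; unless something else is named they are given in electronic energy, in the gas phase, at ωB97M-V/def2-TZVP//B3LYP-D3(BJ)/def2-SVP.

B: How high is the climb?

A: The ring opening comes with a 35.0 kcal/mol barrier in electronic energy above the reactant at its lowest located minimum at ωB97M-V/def2-TZVP//B3LYP-D3(BJ)/def2-SVP in the gas phase. The blind forecast of 25.0 kcal/mol for the barrier in electronic energy above the reactant at its lowest located minimum at ωB97M-V/def2-TZVP//B3LYP-D3(BJ)/def2-SVP in the gas phase was 10.0 kcal/mol too low.

B: And the balance between the two sides of the step?

A: The calculation has a -2.2 kcal/mol reaction energy in electronic energy between the separate, relaxed molecules of the two sides at ωB97M-V/def2-TZVP//B3LYP-D3(BJ)/def2-SVP in the gas phase.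

B: What does the path look like?

A: The path runs in one stage, and the transition state has a single imaginary frequency of 596i cm-1.

B: Then the breaking bond. How long is it at that point?

A: The stretch runs from a C3-C5 distance of 1.57 Å at the reactant end of the path to a C3-C5 distance of 2.12 Å at the transition state. The forecast of 2.05 Å for C3-C5 was 0.07 Å too short, which counts as a hit.

B: What happens to the electrons on its two end atoms?

A: Charges are IAO charges and bond orders are Wiberg bond orders in the IAO basis, at B3LYP-D3(BJ)/def2-SVP. The optimised structures have a charge that runs from a charge of 0.36 e on C3 at the reactant end of the path to a charge of 0.41 e on C3 at the transition state. On the other end it runs from a charge of 0.13 e on C5 at the reactant end of the path to a charge of 0.06 e on C5 at the transition state.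

B: How far has the bonding come along the chain from C3 over C7 and C2 to C5?

A: The saddle point has a bond order of 1.31 for C3-C7, a bond order of 1.29 for C2-C5 and a bond order of 1.41 for C7-C2.

B: And the bond that breaks?

A: It stands at a bond order of 0.39 for C3-C5, and C3-C5 has made 60% of its change in bond order. The blind forecast that the transition state would be central holds: the saddle point is central.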